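`C[CH:9]=[C:7]=O.COC=[C:4]=[O:6]`

The bonds to make are C9-C4 and C7-O6, and you read them off `C[CH:9]=[C:7]=O.COC=[C:4]=[O:6]>>CO/C=[C:4]1\[C@H:9](C)[C:7](=O)[O:6]1`. And the bonds to break? None breaks as drawn: C9-C7 drops to a single bond, and C4-O6 drops to a single bond.

What are the two molecules? `C[CH:9]=[C:7]=O` is a ketene with a methyl group and a hydrogen on C9, and C7 is its central carbon, double-bonded to C9 on one side and to its oxygen on the other. `COC=[C:4]=[O:6]` is a ketene too: C4 is its central carbon, O6 is its oxygen, and the carbon on the far side of C4 carries a methoxy group and a hydrogen. Count the atoms, and you see that every atom of both reactants ends up in the product, with no hydrogen moving.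

Now walk round the product, `CO/C=[C:4]1\[C@H:9](C)[C:7](=O)[O:6]1`. Start at C9, which keeps its methyl group and its hydrogen and is bonded to C4 and C7. From C7 you go to O6, from O6 to C4, and from C4 back to C9, so these four atoms close a four-membered ring, a lactone. What does C7 carry beyond the ring? It keeps the oxygen it came with, as a carbonyl group. And C4? It keeps its double bond to the carbon with the methoxy group, and that double bond stands outside the ring. C9 bears four different groups, so it is a stereocentre, and the product as drawn has one configuration there.

How high is the barrier of this step?

No structure was relaxed in a solvent: each number there rests on single points at the gas-phase geometries and is set against the gas phase; energies are electronic, at B3LYP-D3(BJ)/def2-SVP, the barrier counted from the complex of the two partners; 0.5 kcal/mol or less counts as about the same. The calculation gives a barrier of 16.3 kcal/mol in the gas phase. For acetonitrile, the conductor-like model lowers the barrier by 6.0 kcal/mol; SMD lowers it by 5.8 kcal/mol. For toluene, the conductor-like model lowers the barrier by 3.2 kcal/mol; SMD lowers it by 2.6 kcal/mol. In the conductor-like model the barrier comes out 2.8 kcal/mol lower in acetonitrile than in toluene. Charges are IAO charges. The labelled atoms are C9, the methyl-bearing carbon of the one ketene, C7, its central carbon, C4, the central carbon of the other ketene, and O6, the oxygen on C4; at them C9-C4 and C7-O6 form, C9-C7 drops to a single bond and C4-O6 drops to a single bond. Signs aside, the labelled atoms bear 0.11 e more charge at the transition state than at the reactant end of the path. Take 100 steps computed alike whose labelled atoms bear over 0.10 e more charge, signs aside, at the transition state: acetonitrile in the conductor-like model lowers the barrier in 71 of them, leaves it about the same in 20 and raises it in 9; this step is among the 71 with the lower barrier; in SMD acetonitrile lowers this step's barrier.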